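`O=[c:6]1[o:4][c:5](-c2ccc(C3OCCO3)o2)[n:9][s:2]1`

C5-O4 and S2-C6 are the bonds to watch in `O=[c:6]1[o:4][c:5](-c2ccc(C3OCCO3)o2)[n:9][s:2]1>>O=[C:6]=[O:4].c1cc([C:5]#[N+:9][S-:2])oc1C1OCCO1`. As drawn, from left to right, this step is a loss of carbon dioxide from a 1,3,4-oxathiazol-2-one to a nitrile sulfide.

The starting molecule is built around a ring of five atoms, which run S2, C6, O4, C5, N9 and back to S2. C6 sits between S2 and O4 and carries a carbonyl oxygen outside the ring. C5 sits between O4 and N9 and carries the one substituent on this ring, a furan joined through a carbon next to the furan oxygen. The other carbon next to that oxygen bears a dioxolane ring, a five-membered acetal, joined through the carbon that lies between its two oxygens. N9 and S2 bear nothing outside the ring.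

Two ring bonds have to break: S2-C6 on the far side of C6 from O4, and C5-O4 on the far side of O4 from C6. Cutting both splits the ring into two pieces, one holding C6 and O4, the other holding C5, N9 and S2. Nothing is joined that was not joined already, and the nitrogen-sulfur bond stays in place. The furan and the dioxolane ring stay as drawn, with the furan on C5.

The small piece is carbon dioxide, where C6 has a double bond to O4 and another to its carbonyl oxygen. The large piece is an open chain from C5 to S2: C5 and N9 share a triple bond, N9 bears a formal plus charge, and S2 is the chain end with a formal minus charge.

The geometries come from B3LYP-D3(BJ)/def2-SVP; the barriers, electronic energies in the gas phase, count from the reactant at its lowest located minimum. -0.2 kcal/mol: by so much this step's barrier moves from B3LYP-D3(BJ)/def2-SVP, 34.9 kcal/mol, to B3LYP-D3(BJ)/def2-TZVP, 34.7 kcal/mol. In its class, 170 steps computed alike, the same change comes to -0.6 kcal/mol in the median and to between -1.0 kcal/mol and -0.3 kcal/mol in eight of ten: this step lies over the upper end of that span. What to allow for on a next step of this class computed alike: 0.4 kcal/mol around the barrier at B3LYP-D3(BJ)/def2-SVP with the class's median added, as in eight of ten or more of these steps. For this step too the sum came within the allowance: 34.3 kcal/mol, 0.4 kcal/mol from its barrier at B3LYP-D3(BJ)/def2-TZVP; the allowance is the longer of the span's two sides, so a step beyond the span's nearer end can still lie within the allowance; with nothing added the two barriers lie 0.2 kcal/mol apart; this step is one of the 170 steps counted. On the same geometries the more reliable ωB97M-V/def2-TZVP gives this step a barrier of 43.1 kcal/mol.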